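Which groups sit on or next to the reacting atoms of `C[C:7](=O)[CH2:9]N/[CH:5]=[CH:1]\O>>C[C:7](=O)[CH:1](O)[CH:5]1N[CH2:9]1`? C7 is a ketone carbonyl carbon that bears a methyl group. C9 is a methylene carbon between C7 and an amine nitrogen; that nitrogen carries one hydrogen and is also joined to C5. C5 and C1 are the two carbons of a double bond. C5 bears the nitrogen and one hydrogen, and C1 bears a hydroxyl group and one hydrogen. The whole change is a single step from one molecule to one molecule. The steps of its class are taken from two public data sets and computed anew: those in which the same pattern of bonds between the same elements forms, breaks and changes in order.

Which bonds change? Two carbon-carbon bonds form and one breaks. C9-C5 forms, joining the methylene carbon to the carbon that bears the nitrogen. C7-C1 forms, joining the carbonyl carbon to the carbon that bears the hydroxyl group. C9-C7 breaks, which parts the methylene carbon from the carbonyl carbon. C1-C5 drops to a single bond.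

What stays where it is? Both carbon-nitrogen bonds stay, the carbonyl oxygen and the methyl group stay on C7, the hydroxyl group stays on C1, and every hydrogen stays on its atom.

Which atoms make up the ring at the saddle point? At the transition state the reacting atoms C1, C5, C7 and C9 form a ring of four atoms.

What is new in the product? It holds a three-membered ring of C5, C9 and the nitrogen. The ring carbon C5 is bonded to C1, and C1 now bears the hydroxyl group and the acetyl group.

Electronic energies in the gas phase, barriers from the minimum at the reactant end of the path; both levels on geometries from B3LYP-D3(BJ)/def2-SVP. The barrier of this step: 81.1 kcal/mol at M06-2X/def2-TZVP; 82.4 kcal/mol at ωB97M-V/def2-TZVP; the move, +1.3 kcal/mol. Its class, 256 steps computed alike, has a median of +0.8 kcal/mol for that change, with eight of ten from -0.4 kcal/mol to +2.1 kcal/mol: this step lies inside that span. For a next step of this class computed alike: add the class's median to the barrier at M06-2X/def2-TZVP and allow for 1.3 kcal/mol: in eight of ten or more of these steps the sum lay that near the barrier at ωB97M-V/def2-TZVP. On this step itself 81.1 kcal/mol with the median added gives 81.9 kcal/mol, 0.5 kcal/mol from the 82.4 kcal/mol at ωB97M-V/def2-TZVP: within that allowance; without the median added the miss is 1.3 kcal/mol; this step is itself among the 256 steps counted.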